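In `C/[N:5]=[N+:7](\C)[N-:2]c1cccc(F)c1.Br[C:9]#[CH:8]>>C[N:5]1[N:7](C)[N:2](c2cccc(F)c2)[CH:8]=[C:9]1Br`, two bonds have to be made, N5-C9 and N2-C8, and what has to give way is bond order: N5-N7 drops to a single bond and C9-C8 drops to a double bond. The step drawn here, read from left to right, is a 1,3-dipolar cycloaddition of an azimine to an alkyne.

The azimine is an open chain of three nitrogen atoms, N5, N7 and N2, and N7 stands between the other two. N5 is an end of the chain: it carries a methyl group and is joined to N7 by a double bond. N7 carries the other methyl group and the formal positive charge. N2, the other end of the chain, carries the formal negative charge and a phenyl ring with fluorine at a meta position, and a single bond is drawn between it and N7. The alkyne has two carbon atoms joined by a triple bond: C9 carries bromine and C8 carries hydrogen. The new bonds pair each end of the nitrogen chain with one alkyne carbon: N5, with its methyl group, is joined to C9, with its bromine, and N2, with its aryl ring, is joined to C8, with its hydrogen. At the saddle point the reacting atoms N5, N7, N2, C8 and C9 form a ring of five atoms. The product is a neutral five-membered ring of three nitrogen atoms and two carbon atoms, closed by the two new nitrogen-carbon bonds, with its one double bond between the two carbon atoms and each substituent still on its original atom.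

On geometries from B3LYP-D3(BJ)/def2-SVP throughout: electronic energies in the gas phase, with barriers from the separated molecules. 11.2 kcal/mol at B3LYP-D3(BJ)/def2-SVP, 14.7 kcal/mol at B3LYP-D3(BJ)/def2-TZVP: this step's barrier moves by +3.5 kcal/mol between the two. Of its class 255 steps are computed alike: for them that move has a median of +5.2 kcal/mol, and eight of ten lie between +3.7 kcal/mol and +6.3 kcal/mol: this step lies under the lower end of that span. What to allow for on a next step of this class computed alike: 1.5 kcal/mol around the barrier at B3LYP-D3(BJ)/def2-SVP with the class's median added, as in eight of ten or more of these steps. On this step itself 11.2 kcal/mol with the median added gives 16.4 kcal/mol, 1.7 kcal/mol from the 14.7 kcal/mol at B3LYP-D3(BJ)/def2-TZVP: outside that allowance.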